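Start with the drawing. The azomethine ylide `C/[N+:2]([CH2-:3])=[CH:9]/c1ccc([N+](=O)[O-])cc1` has two carbon ends on either side of N2. C3 is a bare methylene end with two hydrogens on it. C9 has one hydrogen and a para-nitrophenyl group, and N2 has a methyl group. The alkyne `FC(F)[C:7]#[CH:8]` is lopsided too: C8 is the terminal carbon with its hydrogen, and C7 bears the difluoromethyl group. Two ends meet two ends, so the partners can go together in two ways.

Each way makes two new carbon-carbon bonds and closes a ring. The first way is `C/[N+:2]([CH2-:3])=[CH:9]/c1ccc([N+](=O)[O-])cc1.FC(F)[C:7]#[CH:8]>>C[N:2]1[CH2:3][C:7](C(F)F)=[CH:8][C@H:9]1c1ccc([N+](=O)[O-])cc1`. Here C9-C8 forms and C3-C7 forms. Counted from C9, this path has the name substituted carbon at unsubstituted carbon. The second way is `C/[N+:2]([CH2-:3])=[CH:9]/c1ccc([N+](=O)[O-])cc1.FC(F)[C:7]#[CH:8]>>C[N:2]1[CH2:3][CH:8]=[C:7](C(F)F)[C@H:9]1c1ccc([N+](=O)[O-])cc1`. Here C9-C7 forms and C3-C8 forms, and this path has the name substituted carbon at substituted carbon. The products, `C[N:2]1[CH2:3][C:7](C(F)F)=[CH:8][C@H:9]1c1ccc([N+](=O)[O-])cc1` and `C[N:2]1[CH2:3][CH:8]=[C:7](C(F)F)[C@H:9]1c1ccc([N+](=O)[O-])cc1`, are both drawn as five-membered rings with one nitrogen and one ring double bond. N2 stands between C3 and C9 in both rings and keeps its methyl group, and C9 is a stereocentre in both as drawn. The one difference for anyone planning a synthesis is where the difluoromethyl group lands. In the first product it stands on the alkene carbon next to the ring methylene, and in the second on the alkene carbon next to the aryl-bearing ring carbon.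

From the structures alone, a choice between the two might be attempted. The forecaster reasoned that the nitrophenyl group would pull charge out of C9. It reasoned that C3 would then be the more nucleophilic end of the ylide. The forecaster thought that the difluoromethyl group would draw electrons from C7 and leave C8 as the more electrophilic alkyne carbon. The forecaster assumed that the ylide would be the partner donating into the alkyne. The forecaster argued that the nucleophilic end should pair with the electrophilic end, which would mean C3 with C8. The forecaster expected that the substituted carbon at substituted carbon path would have the lower barrier.

Energies are given in electronic energy at ωB97M-V/def2-TZVP//B3LYP-D3(BJ)/def2-SVP in the gas phase and a barrier is counted from the separated molecules, unless something else is named. The blind forecast that the substituted carbon at substituted carbon path would have the lower barrier does not hold: the barrier in electronic energy above the separated molecules at ωB97M-V/def2-TZVP//B3LYP-D3(BJ)/def2-SVP in the gas phase on the substituted carbon at substituted carbon path, -2.1 kcal/mol, and that on the substituted carbon at unsubstituted carbon path, -1.6 kcal/mol, are about the same. Put as a single gap, the barrier in electronic energy above the separated molecules at ωB97M-V/def2-TZVP//B3LYP-D3(BJ)/def2-SVP in the gas phase of the substituted carbon at unsubstituted carbon path and that of the substituted carbon at substituted carbon path lie 0.5 kcal/mol apart, which counts as about the same. The substituted carbon at substituted carbon path and the substituted carbon at unsubstituted carbon path lie too close to name a winner.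

What do the two transition states look like? By bond order is meant the Wiberg bond order in the IAO basis, by charge the IAO charge, at B3LYP-D3(BJ)/def2-SVP. The transition state is early in both paths. How evenly are the two new bonds being made in each path? The synchronicity at the transition state of the substituted carbon at substituted carbon path, 0.81, is smaller than that at the transition state of the substituted carbon at unsubstituted carbon path, 0.97. For the first path the two bonds can be named: at the transition state of the substituted carbon at unsubstituted carbon path, C3-C7 and C9-C8 are about equally far along. For the rest of the comparison at this point, the two paths are about the same in the mean share of their change in bond order that the two forming bonds have made, the charge on C9 and the charge on C3, all at the transition state.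

Next come the alkyne carbons. The calculation shows C8 with a charge of -0.20 e at the transition state of the substituted carbon at unsubstituted carbon path and C7 with a charge of -0.12 e. The second path comes to C8 with a charge of -0.20 e at the transition state of the substituted carbon at substituted carbon path and C7 with a charge of -0.11 e.

Now the two ring products. The reaction energy in electronic energy between the separate, relaxed molecules of the two sides at ωB97M-V/def2-TZVP//B3LYP-D3(BJ)/def2-SVP in the gas phase on the substituted carbon at substituted carbon path, -89.5 kcal/mol, and that on the substituted carbon at unsubstituted carbon path, -88.9 kcal/mol, are about the same.

One last pair of numbers belongs beside the barriers already given. The barrier in electronic energy above the separated molecules at B3LYP-D3(BJ)/def2-SVP in the gas phase on the substituted carbon at substituted carbon path, -4.8 kcal/mol, is lower than that on the substituted carbon at unsubstituted carbon path, -3.2 kcal/mol.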